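Exam question: for the step `O=C(Nc1cccnc1)N1CCc2cc([S@@:7]([CH2:8][CH:4]=[CH2:2])=[O:5])c(C(F)(F)C(F)(F)F)cc21>>[CH:4](=[CH2:8])[CH2:2][O:5][S:7]c1c(cc2c(CCN2C(=O)Nc2cnccc2)c1)C(F)(C(F)(F)F)F`, name the bonds that change, describe the saddle point and state the barrier.

How long are the forming and breaking bonds at the saddle point, and how high does that saddle point stand?

Read left to right, the step is a [2,3]-sigmatropic shift of an allyl sulfoxide.

The drawn structures give the bond changes. In the reactant, sulfur S7 carries O5, a carbon of the benzene ring and an allyl chain of C8, C4 and C2, with its double bond between C4 and C2. In the product, S7 carries O5 and the same ring carbon, and O5 is bonded to C2 of an allyl chain with its double bond between C4 and C8. So C2-O5 forms and C8-S7 breaks. S7-O5 falls to a single bond, C4-C8 rises to a double bond, and C2-C4 turns into a single bond.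

The benzene ring is fused to a five-membered ring that contains a nitrogen atom. A pentafluoroethyl group stands on the ring carbon next to the one bearing S7. The ring nitrogen carries a urea unit that ends in a pyridine ring.

What lengths belong to the two bonds in question? For the bond to sulfur, the calculation shows a C8-S7 separation of 1.84 Å at the path's start. The optimised saddle point has lengths of 1.99 Å for C2-O5 and 2.43 Å for C8-S7 at the saddle point. The oxygen-carbon bond appears with C2-O5 of length 1.45 Å in the path's last minimum.

Throughout, bond orders are Wiberg values, by GFN2-xTB. Which bond orders go with those lengths? For the two drawn changes, the calculation reports a C2-O5 bond order of 0.36 at the saddle point and a C8-S7 bond order of 0.34. Around them stand an S7-O5 bond order of 1.59, a C4-C8 bond order of 1.52 and a C2-C4 bond order of 1.42.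

How high is the saddle point? The scale is gas-phase electronic energy, from the minimum on the reactant side, save where noted. The origin of the energies and coordinates is the neural network potential OrbMol v2. The step has a barrier that comes to 24.2 kcal/mol. A single starting conformer underlies the barrier.

And what separates the two sides in energy? The computation finds a 0.3 kcal/mol reaction energy from the first minimum to the last. The potential imitates ωB97M-V with def2-TZVPD. To match DFT on steps of this kind, the energy of the saddle point was lowered by three tenths of a kcal/mol.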